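`C1CC[CH:7]=[N+:3]([O-:5])C1.C[C:6]#[C:8]CO>>C[C:6]1=[C:8](CO)[O:5][N:3]2CCCC[C@H:7]21`

`C1CC[CH:7]=[N+:3]([O-:5])C1.CO[C:8]#[C:6]C>>CO[C:8]1=[C:6](C)[C@H:7]2CCCC[N:3]2[O:5]1`

One class holds both reactions shown: taken from left to right as drawn, either one is a 1,3-dipolar cycloaddition of a nitrone to an alkyne.

One group separates the two reactions: C8 of the alkyne carries a hydroxymethyl group in the hydroxymethyl member and a methoxy group in the methoxy member. The hydroxymethyl group is joined to C8 through its carbon, the methoxy group through its oxygen. The left-hand side of each reaction holds two molecules: the same nitrone, a six-membered ring with the C7-N3 double bond inside it and O5 on N3, and the alkyne, with a triple bond between C6 and C8 and a methyl group on C6. The right-hand side of each holds one molecule with two fused rings. Two bonds are new there, C7-C6 and O5-C8. They close a five-membered ring of C6, C8, O5, N3 and C7, which shares the C7-N3 bond with the six-membered ring. C7-N3 drops to a single bond, and C6-C8 is a double bond on the right-hand side. The positive charge on N3 and the negative charge on O5 are gone. On both sides the changed group sits directly on C8, an atom whose bonds change; on the right-hand side C8 is the ring carbon bonded to O5 and C6.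

A difference of 1.0 kcal/mol or less is too close to call; above that, the lower reaction energy is the more negative or less positive one; gas phase and electronic energy are common to the four reaction energies; either member's reaction energy is a difference between the separate, relaxed molecules of the two sides: right-hand side less left-hand side; reactants and products keep the structures optimised at B3LYP-D3(BJ)/def2-SVP, at whichever level their energy is computed.

The hydroxymethyl member's reaction energy at M06-2X/def2-TZVP amounts to -45.0 kcal/mol, the methoxy member's to -53.4 kcal/mol; the methoxy member's reaction energy is the lower of the two, by 8.4 kcal/mol.

Taken at ωB97M-V/def2-TZVP, the reaction energy is -48.6 kcal/mol in the hydroxymethyl member's case and -57.7 kcal/mol in the methoxy member's; the methoxy member's reaction energy is the lower of the two, by 9.1 kcal/mol.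

Run the methoxy member's reaction forwards and the hydroxymethyl member's backwards, on paper: the energy of that exchange is the methoxy member's reaction energy less the hydroxymethyl member's.

On going from M06-2X/def2-TZVP to ωB97M-V/def2-TZVP the reaction energy of the hydroxymethyl member shifts by -3.6 kcal/mol, the one of the methoxy member by -4.3 kcal/mol; the difference between the two changes by 0.7 kcal/mol, from -8.4 kcal/mol to -9.1 kcal/mol.

Within the class (474 counted pairs from 451 reactions), one reaction energy shifts by 2.8 kcal/mol and a pair's difference by 0.3 kcal/mol (median sizes); in eight pairs out of ten the difference changes by 0.6 kcal/mol at most; of 319 pairs with a lower member at M06-2X/def2-TZVP, that member is still the lower at ωB97M-V/def2-TZVP in 298, the other one in none, and the call is too close in 21; the pairs counted for the class include this pair.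

For one more pair from the class, estimate the difference at ωB97M-V/def2-TZVP by the one at M06-2X/def2-TZVP; eight times out of ten the two lie within 0.6 kcal/mol; in 298 of the 319 ranked pairs the lower member stays the same; one reaction energy alone shifts by 2.8 kcal/mol in the median, at least double the 0.3 kcal/mol of a difference; the accuracy of either level is not what these counts test.

The rule, applied to this pair, misses by 0.7 kcal/mol, outside the 0.6 kcal/mol allowed; the ranking is the same both times: the methoxy member lies lower at M06-2X/def2-TZVP and at ωB97M-V/def2-TZVP.

How often such an estimate holds was counted on some computed cases of the class; for further cases it may hold less often.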